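`C[N:2]=[C:4]=Nc1ccccc1F.C[C:8](=[O:7])[OH:5]`

Which bonds does this carboxylic acid have to make and break when it meets this carbodiimide?

N2-H5 and C4-O7 are the bonds to make and O5-H5 is the bond to break, as this drawing has them: `C[N:2]=[C:4]=Nc1ccccc1F.C[C:8](=[O:7])[OH:5]>>C[NH:2]/[C:4](=N/c1ccccc1F)[O:7][C:8](C)=[O:5]`. As drawn, from left to right, this step is an addition of a carboxylic acid to a carbodiimide over a ring of six, giving the O-acylisourea.

Start with the left side of the drawing. The carbodiimide is a chain of three atoms, N2, C4 and a second nitrogen, with a double bond from C4 to each nitrogen. N2 carries a methyl group. The second nitrogen carries a phenyl ring, and fluorine sits on the ring carbon next to the one bound to that nitrogen. The acid has a methyl group on C8, a double bond from C8 to O7 and a single bond from C8 to O5, and O5 carries H5. Neither partner has a formal charge.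

Now the right side. The product is one uncharged molecule that holds every atom of the two partners. H5 passes from O5 to N2: the O5-H5 bond is lost and N2-H5 is a new bond. O7 binds C4 through the new bond C4-O7. N2-C4 drops to a single bond. O7-C8 drops to a single bond, and C8-O5 rises to a double bond. In the product, N2 carries its methyl group, the former H5 and C4. C4 is bound to N2 and O7 by single bonds and to the second nitrogen by a double bond. O7 bridges C4 and C8, and O5 has C8 as its only partner.

Both levels are run on one set of geometries, from B3LYP-D3(BJ)/def2-SVP; the comparison is of electronic energies in the gas phase; a reaction energy is the difference between the separate, relaxed molecules of the two sides. The reaction energy of this step is -19.2 kcal/mol at M06-2X/def2-TZVP, -20.7 kcal/mol at ωB97M-V/def2-TZVP: the reaction energy shifts by -1.5 kcal/mol. Among the 71 steps counted for this class, the shift has a median of -1.1 kcal/mol, eight of ten from -1.4 kcal/mol to -0.8 kcal/mol; this step is among those counted and lies under that span. On a further step of the class, take 1.1 kcal/mol off its reaction energy at M06-2X/def2-TZVP to estimate the one at ωB97M-V/def2-TZVP, give or take 0.3 kcal/mol, that span's farthest reach from its median; that margin is on the change of level alone. Applied to this step, the rule turns -19.2 kcal/mol into -20.3 kcal/mol (less 1.1 kcal/mol), against -20.7 kcal/mol at ωB97M-V/def2-TZVP, a gap of 0.4 kcal/mol, outside the margin; if the 1.1 kcal/mol is left out, the gap comes to 1.5 kcal/mol.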